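Start with what is drawn around the ring of `COc1cccc([C:2]2=[CH:3][C@@H:8](C)[O:5][C:7](=O)[CH2:4]2)c1`. C2 carries a methoxyphenyl group, with the methoxy group meta to the bond that joins this aryl ring to C2. C8 carries a methyl group and one hydrogen, and it is the drawn stereocentre. C3, the ring carbon between C2 and C8, carries one hydrogen. C4 is a methylene between C2 and the carbonyl carbon C7. O5 is the ring oxygen, joined to C7 and to C8. The reactant is a cyclic ester with a six-membered ring of five carbons and one oxygen, and that ring holds one carbon-carbon double bond.

The reaction takes this ring apart in one step. C4-C7 breaks and C8-O5 breaks; C4-C2 rises to a double bond, C3-C8 rises to a double bond, O5-C7 rises to a double bond, and C2-C3 drops to a single bond. No bond forms between atoms that were apart in the reactant, and no bond of the aryl ring or the methoxy group changes.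

Two molecules come out. The small one is carbon dioxide, `O=[C:7]=[O:5]`, built from C7, its carbonyl oxygen and O5. The large one is the diene `[CH2:4]=[C:2](/[CH:3]=[CH:8]\C)c1cccc(OC)c1`, whose four-carbon chain runs C4, C2, C3, C8. C4 is now the methylene end of that chain. C2 still carries the methoxyphenyl group, C3 keeps its hydrogen, and C8 keeps its hydrogen and its methyl group. As drawn, C2 and this methyl group stand cis across the double bond at C8, and C8 is no longer a stereocentre.

This reaction's class has a card, which rests on 55 reactions of our own computing; each is, as drawn, a retro-hetero-Diels-Alder loss of carbon dioxide from a 3,6-dihydro-2-pyranone to a diene, and has a path that joins its two ends; all of them are computed here along the path that forms the new stereogenic double bond in the (Z) form, and start from a 3,6-dihydro-2-pyranone with groups at position 6 and on the double bond. A barrier counts from the minimum at the reactant end of the path; all energies are electronic, at ωB97M-V/def2-TZVP//B3LYP-D3(BJ)/def2-SVP in the gas phase. The card's barriers have a median of 46.4 kcal/mol; eight of ten lie between 42.1 kcal/mol and 50.2 kcal/mol. Tried on its own members, each left out in turn, the median of the others misses the calculated barrier by 2.9 kcal/mol on the mean; 31% of these estimates lie within two kcal/mol. The card's estimate for this reaction, made without it, comes to 46.5 kcal/mol. Its calculated barrier is 46.0 kcal/mol. Against the card's middle eight tenths this barrier lies inside the span. The estimate missed by 0.5 kcal/mol, too high; that is smaller than the card's mean error of 2.9 kcal/mol. At the saddle point, for C4-C7 the card's middle eight tenths run from 1.72 Å to 1.79 Å, the card's estimate is 1.76 Å, the calculated length 1.71 Å; for C8-O5 the card's middle eight tenths run from 2.19 Å to 2.29 Å, the card's estimate is 2.25 Å, the calculated length 2.29 Å. The saddle point is central, judged by how far the bond changes have come.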